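One bond has to be made and two have to be broken in `CC(C)(C)S(=O)(=O)[N:3]=[S@@:6](C)[CH2:7][CH3:1]>>[CH2:1]=[CH2:7].CC(C)(C)S(=O)(=O)[NH:3][S:6]C`: H1-N3 forms, H1-C1 breaks and C7-S6 breaks. As drawn, from left to right, this step is a syn elimination of a sulfilimine over five centres, the nitrogen taking the beta hydrogen, giving an alkene and a sulfenamide. The reactant, `[CH3:1][CH2:7][S@:6](C)=[N:3]S(=O)(=O)C(C)(C)C`, is one molecule. Its sulfur S6 has three partners: a methyl group, an ethyl group attached through C7, and N3, to which it is joined by a bond drawn double. S6 is drawn with a defined configuration. N3 carries no hydrogen; its other partner is the sulfur of a sulfonyl group, and that sulfur bears two oxygens and a tert-butyl group. Within the ethyl group, C7 is a methylene carbon with two hydrogens, and C1 is the terminal carbon with three, H1 among them. The product side holds two separate molecules. One is ethene, `[CH2:1]=[CH2:7]`, built from C1 and C7, each now with two hydrogens, and C1-C7 rises to a double bond. The other is the sulfenamide `C[S:6][NH:3]S(=O)(=O)C(C)(C)C`. Here N3 has three partners, the former H1, S6 and the sulfonyl sulfur, and the bond from nitrogen to S6 is drawn single. S6 has two partners, the methyl group and N3, and no stereocentre is drawn on it. The energies are electronic, in the gas phase; one set of geometries, optimised at B3LYP-D3(BJ)/def2-SVP, serves both levels; by reaction energy is meant the difference between the separate, relaxed molecules of the two sides. The reaction energy of this step is -4.1 kcal/mol at B3LYP/def2-SVP, 3.1 kcal/mol at B3LYP-D3(BJ)/def2-SVP: a shift of +7.2 kcal/mol; the two levels give the reaction energy opposite signs. In this class, with 39 steps counted, the median shift is +6.6 kcal/mol and eight of ten fall between +5.8 kcal/mol and +9.8 kcal/mol; this step is among those counted and lies inside that span. With a further step of this class in hand, the estimate of the reaction energy at B3LYP-D3(BJ)/def2-SVP is the value at B3LYP/def2-SVP plus 6.6 kcal/mol, with a margin of 3.2 kcal/mol, that span's farthest reach from its median; the margin is on the shift between the two levels alone, not on how accurate either level is. This step by the rule: -4.1 kcal/mol plus 6.6 kcal/mol comes to 2.5 kcal/mol, against 3.1 kcal/mol at B3LYP-D3(BJ)/def2-SVP; the two values lie 0.6 kcal/mol apart, inside the margin.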